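The bonds to be made and broken can all be read from this scheme: `FC(F)[C:2]#[N+:7][S-:9].O=S(=O)(c1ccc(Cl)cc1)[C:5]#[N:1]>>O=S(=O)(c1ccc(Cl)cc1)[c:5]1[s:9][n:7][c:2](C(F)F)[n:1]1`. As drawn, from left to right, this step is a 1,3-dipolar cycloaddition of a nitrile sulfide to a nitrile.

Two bonds have to be made: C2-N1 and S9-C5. Nothing comes apart outright as drawn. The triple bonds C2-N7 and N1-C5 on the left turn into ring bonds on the right, and the atoms of each pair stay joined.

The left-hand molecule is a chain of three atoms, C2, N7 and S9, with a formal plus charge on N7 and a formal minus charge on S9. C2 is triply bonded to N7 and also bears a difluoromethyl group, a carbon with two fluorines and one hydrogen. S9 is the end of the chain, and its single neighbour is N7.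

The right-hand molecule is a cyano group on a sulfonyl sulfur. Its carbon is C5 and its nitrogen is N1. N1 has no other neighbour. C5 is bonded to the sulfonyl sulfur, which also carries two oxygens and a para-chlorophenyl ring, with the chlorine opposite the sulfur on that ring. This sulfur has no label. It is a different atom from S9, and it stays attached to C5 from left to right.

The two ends of the chain go to the two atoms of the cyano group: the carbon end C2 meets N1, and the sulfur end S9 meets C5. The product has a five-membered ring of two carbons, two nitrogens and one sulfur. Walking round it gives C5, S9, N7, C2, N1 and back to C5. The product is drawn with no formal charges. The difluoromethyl group stays on C2, now between N7 and N1, and the sulfonyl group stays on C5, now between S9 and N1.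

How far a bond has come means the share that it has made of its change in Wiberg bond order between the path's two ends; energies are electronic, at B3LYP-D3(BJ)/def2-SVP, in the gas phase, counted from the complex of the two partners. The step has a barrier of 4.5 kcal/mol and a reaction energy of -56.9 kcal/mol. At the saddle point C2-N1 measures 2.31 Å (bond order 0.18) and S9-C5 measures 2.50 Å (bond order 0.27). The 55 steps of its class, computed alike, have a median of 20% for how far the two forming bonds have come at the saddle point, and eight of ten lie between 17% and 22%; here it is 17% on the mean: this step lies at the lower edge of that span, within a point of its end. Halved at the median of their reaction energies, -51.7 kcal/mol, these steps show a median of 18% at the saddle points of the more downhill half and of 21% in the other half: in this class the bonds have come less far at the saddle points of the more downhill steps; this step is of the more downhill half. Three classes, computed alike and ordered by their median reaction energies, each with that median and, behind it, the median of how far the bonds have come at its saddle points: this step's class, 55 steps: -51.7 kcal/mol, 20%; a transfer of two hydrogens from formic acid to a carbonyl group, drawn as one step, 131 steps: -17.1 kcal/mol, 42%; a Diels-Alder reaction of an azine with an alkene, 221 steps: -6.9 kcal/mol, 42%. A next step of this step's class has 3 points to allow for around the class's median: eight of ten or more of its steps keep within that; less far the more downhill that next step is. At the more reliable ωB97M-V/def2-TZVP the median reaction energy for the Diels-Alder reaction of an azine with an alkene would be about -13 kcal/mol in place of -6.9 kcal/mol.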